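Two bonds have to break in `CC(=O)O[C@H:5]1[CH:9]=[CH:6][CH2:4][S:7]1(=O)=O>>CC(=O)O/[CH:5]=[CH:9]\[CH:6]=[CH2:4].O=[S:7]=O`: C5-S7 and C4-S7. Neither is replaced by a bond to a new partner, and no bond forms between separate atoms anywhere in the drawn change. What remains is a redistribution of bond orders along a chain of four carbons. The reactant `CC(=O)O[C@H:5]1[CH:9]=[CH:6][CH2:4][S:7]1(=O)=O` is a five-membered ring of S7, C5, C9, C6 and C4. Sulfur carries two oxygens as a sulfonyl group and is joined to the two ring carbons C5 and C4. C4 is a methylene carbon. C5 is a stereocentre that bears one hydrogen and the acetoxy group, attached through its oxygen. C9 and C6 share the one double bond of the ring. Read from sulfur round the ring, the carbons run C5, C9, C6, C4, and they stay connected in that sequence throughout. Removing S7 leaves C5 and C4 each one bond short. The carbon neighbours left to them are C9 and C6. C5-C9 therefore rises to a double bond, C6-C4 rises to a double bond, and C9-C6 drops to a single bond. The organic product `[CH2:4]=[CH:6]/[CH:9]=[CH:5]\OC(C)=O` is thus an open-chain diene, with the acetoxy group on its end carbon C5 and a methylene end at C4. The stereocentre at C5 is gone, and as drawn the C5-C9 double bond carries the acetoxy oxygen and C6 on the same side. Sulfur leaves with both of its oxygens as sulfur dioxide, `O=[S:7]=O`, so one molecule becomes two. The acetoxy group stays intact, since none of its bonds stands among those that change. The open question is how high the saddle point stands that links the ring to these two products. No structure was relaxed in a solvent: each number there rests on single points at the gas-phase geometries and is set against the gas phase; energies are electronic, at B3LYP-D3(BJ)/def2-SVP, the barrier counted from the minimum at the reactant end of the path; 0.5 kcal/mol or less counts as about the same. The calculation gives a barrier of 16.7 kcal/mol in the gas phase for this opening of the ring. In the conductor-like model acetonitrile raises the barrier by 2.0 kcal/mol and toluene raises it by 1.1 kcal/mol. In SMD acetonitrile raises the barrier by 2.0 kcal/mol and toluene raises it by 1.0 kcal/mol. Which of the two continuum models is used, the conductor-like one or SMD, moves the barrier by no more than 0.5 kcal/mol for either solvent. By charge is meant the IAO charge. The labelled atoms are, as drawn, the five ring atoms S7, C5, C9, C6 and C4, at which C5-S7 and C4-S7 break, C5-C9 and C6-C4 rise to double bonds, and C9-C6 drops to a single bond. Signs aside, the labelled atoms bear 0.49 e less charge at the transition state than at the reactant end of the path. In every 100 steps computed alike whose labelled atoms bear over 0.10 e less charge, signs aside, at the transition state, acetonitrile in the conductor-like model lowers the barrier in 31, raises it in 33 and leaves it about the same in 36: this step belongs to the 33 with the higher barrier; in SMD acetonitrile raises this step's barrier. This step's gas-phase barrier is better taken from ωB97M-V/def2-TZVP, which on the same geometries gives 31.3 kcal/mol.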